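Which bonds have to be made and broken in `COC(=O)C[C:5]([C:9](C)=[CH2:4])=[N+:3]=[N-:6]>>COC(=O)C[C:5]1=[C:9](C)[CH2:4][N:6]=[N:3]1`? As drawn, from left to right, this step is a 1,5-electrocyclisation of a vinyldiazo compound to a 3H-pyrazole.

The one new bond on the product side is C4-N6, and no bond is gone outright. C4-C9 drops to a single bond, and C9-C5 rises to a double bond. The carbon-nitrogen double bond of the diazo group is drawn as a single bond on the product side. On the left stands an open-chain diazo compound. Its diazo carbon, C5, carries N3, which bears the formal positive charge, and N3 carries the terminal N6, which bears the formal negative charge. C5 also bears C9 and a methylene group that leads to a methyl ester. C9 carries a methyl group and is doubly bonded to C4, a terminal methylene carbon. On the right stands an isomer with no formal charges. It holds a five-membered ring. The members of that ring, read round from C5, are C5, C9, C4, N6 and N3, and N6 and N3 are joined by a double bond.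

Each reaction energy is taken between the reactant and the product, each at its lowest located minimum; all energies are electronic energies in the gas phase; the geometries come from B3LYP-D3(BJ)/def2-SVP and stay the same at both levels. This step's reaction energy reads -9.3 kcal/mol at B3LYP-D3(BJ)/def2-SVP and -16.1 kcal/mol at ωB97M-V/def2-TZVP: a shift of -6.8 kcal/mol. In this class, with 97 steps counted, the median shift is -6.7 kcal/mol, with eight of ten between -7.8 kcal/mol and -5.7 kcal/mol; this step is among those counted and lies inside that span. On a further step of the class, the class's rule gives that step's reaction energy at ωB97M-V/def2-TZVP as the one at B3LYP-D3(BJ)/def2-SVP less 6.7 kcal/mol, allowing 1.1 kcal/mol (how far that span reaches from its median); the margin is on the shift between the two levels alone, not on how accurate either level is. Worked on this step, -9.3 kcal/mol less 6.7 kcal/mol makes -16.0 kcal/mol; at ωB97M-V/def2-TZVP the calculation gives -16.1 kcal/mol; the two values lie 0.1 kcal/mol apart, inside the margin.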